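`CC(C)[C:1](CC[C@@H]1CC(=O)C[C@@H]2C(C)(C)[C@H](O)CC[C@@]12C)=[O:2].[RuH2:3]<-1<-2(<-[C-]#[O+])<-[NH:5](CC[P]1(C)C)CC[P]2(C)C`

We start with the organic partner, a ketone whose carbonyl group is made of C1 and O2, and in the drawing neither of these atoms is bonded to ruthenium. C1 carries an isopropyl group and a chain that ends in a fused pair of carbon rings, which hold a second ketone, a hydroxyl group and methyl groups. Let us put the whole step on the board. `CC(C)[C:1](CC[C@@H]1CC(=O)C[C@@H]2C(C)(C)[C@H](O)CC[C@@]12C)=[O:2].[RuH2:3]<-1<-2(<-[C-]#[O+])<-[NH:5](CC[P]1(C)C)CC[P]2(C)C>>CC(C)[C@H:1](CC[C@@H]1CC(=O)C[C@@H]2C(C)(C)[C@H](O)CC[C@@]12C)[O-:2].[RuH+:3]<-1<-2(<-[C-]#[O+])<-[P](CC[NH:5]1CC[P]2(C)C)(C)C`. What happens here is the shift of a hydride from a pincer complex of ruthenium to a carbonyl group, as far as the ion pair. At the start the two drawn molecules lie together as a single complex. The source of both energies and geometries is a neural network potential named OrbMol v2. Now we read the metal. In the starting complex Ru3 holds carbon monoxide and an amine pincer with two dimethylphosphino arms. Ru3 also holds two hydrogens, H3 and an unlabelled one, and the amine nitrogen N5 is bonded to Ru3 and carries H5. By the drawing, C1-H3 forms while Ru3-H3 breaks. Ru3 keeps its unnamed hydrogen in the end drawing, along with the carbon monoxide and both phosphorus arms. There, O2 carries a negative charge and Ru3 a positive one.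

The drawing leaves us some questions. How far has H3 travelled between Ru3 and C1 at the saddle? Does H5 take part, and where does it end up? Does H3 lose all contact with Ru3 in the product form? And what does the step cost in each direction?

We take the shape point by point. No bond lengths are given for the start and the end, as too few were checked. C1-H3 is 1.59 Å at the saddle, and at the saddle point Ru3-H3 comes to 1.76 Å. O2···H5 stands at 2.01 Å in the transition state, and N5-H5 is 1.03 Å in the transition structure. At the saddle point O2-C1 comes to 1.25 Å. The angle Ru3-H3-C1 is 143° at the saddle, and the angle N5-H5-O2 is 146° at the transition state. Ru3-N5 is 2.18 Å at the transition state. At the end H3 still bridges to Ru3, although the drawing gives no bond. H5 stays on N5, and at the end it holds O2 in an ion pair, and its own move was not followed.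

OrbMol v2 imitates ωB97M-V/def2-TZVPD, and a small network taught at this level on similar steps corrected the electronic energies. Now we can turn to the cost of the step. The zero is the starting minimum, with gas-phase electronic energy. Going forward, we climb an activation barrier of 10.0 kcal/mol. One conformer and arrangement of the partners was followed, and a lower one may exist. The second minimum sits 8.4 kcal/mol above the first, and from there we read 1.6 kcal/mol for the reverse step. One barrier of the step, forward or back, is near the error of the method. Electronic energies hold no zero-point energy, while a hydrogen moves in this step.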